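`N#CC[N:1]=[N+:3]=[N-:4].CC(C)[C:2]1=[CH:9]CCC1`

Notes on this step, for later. Bonds to make: N1-C9 and N4-C2. Nothing is drawn as breaking outright. C9-C2 drops to a single bond, and N1-N3 drops to a single bond. N3-N4 is drawn double on both sides.

The whole step as drawn: `N#CC[N:1]=[N+:3]=[N-:4].CC(C)[C:2]1=[CH:9]CCC1>>CC(C)[C@@:2]12CCC[C@@H:9]1[N:1](CC#N)[N:3]=[N:4]2`.

The step drawn here, read from left to right, is a 1,3-dipolar cycloaddition of an azide to an alkene.

Reading the left side: in `N#CC[N:1]=[N+:3]=[N-:4]` the chain runs N1, N3, N4, with N3 carrying the formal plus charge and N4 the formal minus charge. N1 is the one atom of the three with a substituent, a methylene that carries the cyano group. In `CC(C)[C:2]1=[CH:9]CCC1` the double bond joins C2 and C9, and both atoms sit in a five-membered carbon ring. C2 bears the isopropyl group and has no hydrogen; C9 bears one hydrogen.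

Now the right side, `CC(C)[C@@:2]12CCC[C@@H:9]1[N:1](CC#N)[N:3]=[N:4]2`. N1 is bonded to C9, to N3 and to the methylene. N4 is bonded to N3 and to C2. Going round the new ring: N1, N3, N4, C2, C9, and back to N1. The bond C9-C2 is shared with the carbon ring, so the two rings are fused there. The formal charges of the left side are gone from the drawing. The cyano group and the isopropyl group are drawn the same on both sides.

On to the path. Along the path the bonds change in one stage. For the numbers from here on, unless something else is named, an energy here is an electronic energy at B3LYP-D3(BJ)/def2-SVP in the gas phase and a barrier is counted from the complex of the two partners. Bond orders are Wiberg bond orders in the IAO basis.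

The atoms to watch are N1 and C9 on one side, N4 and C2 on the other. At 24% of the stretch of the path in which the bonds change, the electronic energy at B3LYP-D3(BJ)/def2-SVP in the gas phase is 14.4 kcal/mol above the complex of the two partners, with N1-C9 at 2.37 Å (bond order 0.16), N4-C2 at 2.35 Å (0.18).

Where does the transition state lie? The transition state lies at 38% of the stretch of the path in which the bonds change.

How far have the forming bonds come at that saddle point? Early or late is judged here by the bond orders: on average the two forming bonds have come 31% of their way at the transition state (early under 40%, late over 60%), which makes it early; the place on the way, in per cent of the stretch, is a second measure.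

How high is the saddle point? The calculation puts it at a barrier of 15.8 kcal/mol at B3LYP-D3(BJ)/def2-SVP in the gas phase, in electronic energy, above the complex of the two partners. A second calculation comes to a barrier of 21.1 kcal/mol at ωB97M-V/def2-TZVP//B3LYP-D3(BJ)/def2-SVP in the gas phase, in electronic energy, above the complex of the two partners.

Back to N1-C9 and N4-C2 beyond the saddle point. At 74% of the stretch of the path in which the bonds change, the electronic energy at B3LYP-D3(BJ)/def2-SVP in the gas phase is 1.6 kcal/mol above the complex of the two partners, with N1-C9 at 1.87 Å (bond order 0.69), N4-C2 at 1.79 Å (0.75). The path goes on beyond the point at 74% of that stretch: the energy there is still 30.8 kcal/mol above the minimum at the product end of the path. The calculation gives a reaction energy of -29.2 kcal/mol at B3LYP-D3(BJ)/def2-SVP in the gas phase, in electronic energy, between the minima at the two ends of the path.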